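The problem as it is set concerns a single rearrangement, `C=[CH:8][C:4](N)(C(=O)O)[N:9]=[CH2:7]>>C=[CH:8][CH2:7]/[N:9]=[C:4](/N)C(=O)O`. What barrier does the forward step have, and what is its reaction energy? On the convention of the answer: energies are given in electronic energy at B3LYP-D3/TZVP in the gas phase, unless something else is named, and a barrier is counted from the reactant as the data set optimised it on its own. The RGD1 data set reports no path followed from this saddle point at a DFT level; it assigned the saddle point to this reaction with a trained classifier; the energies, at B3LYP-D3/TZVP, are the set's own, and the bond orders and charges are ours, at B3LYP-D3(BJ)/def2-SVP on the set's geometries.

The solution begins with the drawn structures. In the reactant, C4 bears four groups: the vinyl group through C8, an amino group, a carboxyl group and the imine nitrogen N9, which is doubly bonded to the methylene carbon C7. In the product, C8 is bonded to C7, and N9 is doubly bonded to C4, which keeps its amino and carboxyl groups. Between the two pictures C7-C8 forms and C4-C8 breaks. C4-N9 rises to a double bond, and C7-N9 drops to a single bond. The vinyl group as a whole has changed its place of attachment, and its own double bond is drawn the same on both sides. The reacting atoms are C4, N9, C7 and C8, so they close a ring of four atoms at the saddle point.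

The first question a solver has to settle is what kind of transition state this is. The forecaster mistakenly pictured a sigmatropic shift of the aza-Cope type that would take in the far end of the vinyl group; with only C4 between the vinyl group and the imine, the chain is too short for that, and the drawn step moves the vinyl group through C8. It reasoned that the amino group on C4 should stabilise positive character growing at that carbon as the breaking bond stretches, and, mistakenly, that the carboxyl group should add to this, though that group is an acceptor and destabilises adjacent positive charge. The forecaster concluded that these substituents should bring the barrier below that of the all-carbon parent shift. It also reasoned that conjugation in the product should make the step release energy, so that the breaking bond would be stretched only slightly and the forming bond would be the more distant of the two.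

The geometry comes next. The calculation places C7-C8 at 1.83 Å and C4-C8 at 1.88 Å at the transition state. On the forming bond: the forecast of 2.30 Å for C7-C8 came out 0.47 Å too long. On the breaking bond: the forecast of 2.05 Å for C4-C8 came out 0.17 Å too long.

How far has the bonding changed at this geometry? A word on the quantities is needed here: the bond orders are of Wiberg's kind, in the IAO basis and the charges are IAO charges, at B3LYP-D3(BJ)/def2-SVP on the data set's geometries. The calculation gives C7-C8 with a bond order of 0.57 at the transition state and C4-C8 with a bond order of 0.54. The two bonds to nitrogen appear as C4-N9 with a bond order of 1.11 and C7-N9 with a bond order of 1.34. On the position of the saddle point between the two sides: the two forming and breaking bonds have made 51% of their change in bond order on average, and this is a central transition state. The charges address the question of polarisation at the carbons of the breaking bond; the calculation gives C4 with a charge of 0.23 e at the transition state and C8 with a charge of -0.20 e.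

The height of the barrier is the remaining question for the forward direction. For this four-atom ring the calculation gives a 69.8 kcal/mol barrier in electronic energy at B3LYP-D3/TZVP in the gas phase (above the reactant as the data set optimised it on its own). On the barrier: the blind forecast of 22.0 kcal/mol for the barrier in electronic energy at B3LYP-D3/TZVP in the gas phase (above the reactant as the data set optimised it on its own) came out 47.8 kcal/mol too low.

The balance between the two sides is the second quantity asked for. The calculation gives a reaction energy in electronic energy at B3LYP-D3/TZVP in the gas phase (between the molecules of the two sides, each as the data set optimised it on its own) that comes to -12.4 kcal/mol. For the way back it gives an 82.2 kcal/mol reverse barrier in electronic energy at B3LYP-D3/TZVP in the gas phase (above the product as the data set optimised it on its own).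

The answer: a barrier of 69.8 kcal/mol in electronic energy at B3LYP-D3/TZVP in the gas phase (above the reactant as the data set optimised it on its own); a reaction energy of -12.4 kcal/mol in electronic energy at B3LYP-D3/TZVP in the gas phase (between the molecules of the two sides, each as the data set optimised it on its own).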